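`[O:7]=[CH2:6].[H]/N=[CH:9]\[O:3]C(C)=O`

The forecaster pictured a single four-centre exchange on seeing these structures: O3 would leave C9 for C6 while O7 would bond to C9. Partner A is `[CH2:6]=[O:7]`, which bears C6 and O7, and partner B is `[H]/N=[CH:9]\[O:3]C(C)=O`, which bears O3 and C9. As drawn, C9 carries the imine nitrogen and, through O3, the acetyl group. C6-O3 and C9-O7 form, C9-O3 breaks, and C6-O7 drops to a single bond, so that C6 ends up between O7 and O3. At the transition state the reacting atoms form a ring of four atoms.

The forecaster reasoned that this ring would by itself cost energy. It thought that the substituents would soften that cost. The nitrogen lone pair should help as the bond from C9 to O3 loosens, and O3 should carry negative charge on departure. The forecaster expected C6 to be a strongly electrophilic centre, and it judged O7 nucleophilic enough to capture C9. A quite polar transition state would follow from this, and the forecaster argued that such polarity would lower the barrier. The forecaster assumed that no solvent would be present to support the charge separation, and it inferred its figure for the barrier from that balance. It expected a moderately exothermic step with a balanced reorganisation of the bonds, and it concluded that the transition state should be central. The forecaster reasoned that C9-O3 should be stretched somewhat beyond C9-O7, since the departing oxygen would already be leaving while O7 would still be approaching.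

What the structures leave open is the shape of the saddle point and its cost, and the calculation speaks to both. The optimised saddle point has a single imaginary frequency of 581i cm-1. The departing oxygen starts from a C9-O3 distance of 1.38 Å at the reactant end of the path, and the saddle point has a C9-O3 distance of 1.84 Å at the transition state. The forecast of 2.05 Å for C9-O3 is 0.21 Å longer than the calculated value. For the oxygen arriving from partner A, the optimised structure has a C9-O7 distance of 1.95 Å. The forecast of 1.95 Å for C9-O7 is exactly the calculated value and counts as a hit. The guess that C9-O3 would be stretched beyond C9-O7 does not hold: C9-O3 is the shorter of the two at the saddle point. At C6 the path passes through a C6-O3 distance of 1.88 Å and ends with a C6-O3 distance of 1.42 Å at the product end of the path.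

For the bonding at the saddle point, by bond order is meant the Wiberg bond order in the IAO basis, by charge the IAO charge, at B3LYP-D3(BJ)/def2-SVP. The three bonds in play carry a bond order of 0.40 for C6-O3 at the transition state, a bond order of 0.31 for C9-O7 and a bond order of 0.43 for C9-O3. The carbon-oxygen bond of partner A, C6-O7, has a bond order of 1.47 for C6-O7. On average the three forming and breaking bonds stand at 43% of their change in bond order, and C9-O3 is further along than C9-O7 at the transition state. The same structure has a synchronicity of 0.85 at the transition state. The blind forecast that the transition state would be central holds: the saddle point is central. Along the path the bonds change in one stage, and along the path C9-O3 changes before C9-O7.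

The frontier orbitals of the two partners come next: the gap from the HOMO of partner A to the LUMO of partner B at B3LYP-D3(BJ)/def2-SVP, 6.4 eV, is smaller than the gap from the HOMO of partner B to the LUMO of partner A at B3LYP-D3(BJ)/def2-SVP, 6.7 eV. The remaining question is the cost of reaching the saddle point. For the energies, barriers are counted from the separated molecules; unless something else is named they are given in electronic energy, in the gas phase, at ωB97M-V/def2-TZVP//B3LYP-D3(BJ)/def2-SVP. Bringing the two partners into their shapes at the saddle point has its price: the electronic distortion energy of partner A at B3LYP-D3(BJ)/def2-SVP in the gas phase, 6.0 kcal/mol, is smaller than that of partner B, 47.9 kcal/mol. Against this stands an electronic interaction energy of -9.0 kcal/mol between the two distorted partners at the transition state at B3LYP-D3(BJ)/def2-SVP in the gas phase. On the geometries optimised at B3LYP-D3(BJ)/def2-SVP, the saddle point's and those of the minima on both sides, the barrier in electronic energy above the separated molecules in the gas phase comes to 45.0 kcal/mol at B3LYP-D3(BJ)/def2-SVP, 50.7 kcal/mol at M06-2X/def2-TZVP and 48.8 kcal/mol at ωB97M-V/def2-TZVP. The blind forecast of 33.0 kcal/mol for the barrier in electronic energy above the separated molecules at ωB97M-V/def2-TZVP//B3LYP-D3(BJ)/def2-SVP in the gas phase lies 15.8 kcal/mol under the calculated value.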